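`c1ccc([N+:3](=[CH2:1])[O-:6])cc1.C[C:4]#[C:8]C`

C1-C4 and O6-C8 have to be made, and that is all the drawing demands in new bonds: `c1ccc([N+:3](=[CH2:1])[O-:6])cc1.C[C:4]#[C:8]C>>C[C:4]1=[C:8](C)[O:6][N:3](c2ccccc2)[CH2:1]1`. Count them again: two bonds form, and no bond is drawn as lost outright. C1-N3 is drawn double on the left and single on the right, so it drops to a single bond. C4-C8 is drawn triple on the left and double on the right. C1 is a methylene end, joined to N3 and to two hydrogens. N3 bears the phenyl ring and O6, with a plus charge drawn on N3 and a minus charge on O6. On the right neither atom carries a charge. C4 and C8 each bear one methyl group, so the drawing alone gives the two alkyne carbons the same substituent. Which atom meets which is fixed by the labels: C1 goes to C4 and O6 goes to C8. The ring that closes has five members: C1, N3, O6, C8 and C4. The double bond of that ring lies between C4 and C8.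

The step drawn here, read from left to right, is a 1,3-dipolar cycloaddition of a nitrone to an alkyne.

A sceptic wants the terms fixed ahead of any number. The level is B3LYP-D3(BJ)/def2-SVP in the gas phase, the energies are given in electronic energy and a barrier is counted from the complex of the two partners, unless something else is named. Also, the bond orders are of Wiberg's kind, in the IAO basis. Three matters now go to the test: the distances between the atoms that are to bond, the place of the transition state on the path, and its height.

Take C1 and C4, then O6 and C8, on the climb: how far apart do they stand? Once 25% of the stretch of the path in which the bonds change lies behind, the electronic energy at B3LYP-D3(BJ)/def2-SVP in the gas phase has come to 14.2 kcal/mol above the complex of the two partners; C1-C4 measures 2.34 Å (bond order 0.20), O6-C8 measures 2.33 Å (0.15).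

Where does the transition state lie? 36% of the stretch of the path in which the bonds change lies before the transition state. And is that early or late, judged by the bond orders? The two forming bonds have made 29% of their change in bond order at the transition state, on average: by that measure (under 40% early, over 60% late) it is early; where it lies on the way, in per cent of the stretch, is another measure.

How high does it stand, then? The calculation gives a barrier of 15.6 kcal/mol above the complex of the two partners, in electronic energy at B3LYP-D3(BJ)/def2-SVP in the gas phase. Beside it stands a barrier of 18.7 kcal/mol above the complex of the two partners, in electronic energy at ωB97M-V/def2-TZVP//B3LYP-D3(BJ)/def2-SVP in the gas phase.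

Past the transition state, what do C1-C4 and O6-C8 measure? Once 100% of the stretch of the path in which the bonds change lies behind, the electronic energy at B3LYP-D3(BJ)/def2-SVP in the gas phase has come to 36.3 kcal/mol below the complex of the two partners; C1-C4 measures 1.53 Å (bond order 0.97), O6-C8 measures 1.44 Å (0.96).

The point at 100% of that stretch is not the path's end: its energy stands 8.8 kcal/mol above the minimum at the product end of the path. The step has a reaction energy of -45.1 kcal/mol between the minima at the two ends of the path, in electronic energy at B3LYP-D3(BJ)/def2-SVP in the gas phase.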